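Question: which number answers how high the barrier is for the step `CC[O-:1].CC(C)[CH2:2][Br:3]>>CC[O:1][CH2:2]C(C)C.[Br-:3]`?

Answer: begin with the structures. O1 is an oxygen with a negative charge, and its only neighbour is an ethyl group. C2 is a methylene carbon that bears Br3. Its other neighbour is a carbon carrying two methyl groups and a hydrogen. The O1-C2 bond forms and the C2-Br3 bond breaks, so the products are a neutral ether and a bromide anion. As drawn, from left to right, this step is a bimolecular nucleophilic substitution of an alkyl halide by an anion.

The forecaster reasoned that the oxygen must reach C2 from the side opposite Br3. It thought that the two methyl groups next to C2 would lie near that path. A primary carbon should still react more readily than a secondary one. The forecaster judged the oxygen to be a compact and reactive nucleophile in a polar aprotic medium. Bromide should be a good leaving group. The forecaster expected a barrier above that of an unbranched primary bromide and below that of a secondary centre. For the reaction energy, the forecaster argued that the new carbon-oxygen bond would be considerably stronger than the carbon-bromine bond lost. It reasoned that the negative charge would be better placed on the large bromide than on the small oxygen. The forecaster concluded that the step would be strongly exothermic.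

One saddle point can be quoted as several different numbers, all of them correct, so the convention has to come first. What follows is electronic energy at ωB97M-V/def2-TZVP on geometries from B3LYP-D3(BJ)/ma-def2-SVP (with p functions on hydrogen) in a conductor-like polarizable continuum model of acetonitrile, with each barrier counted from the separated molecules, wherever nothing else is named; the geometries were optimised in that medium too. The calculation places the saddle point at a 4.8 kcal/mol barrier at ωB97M-V/def2-TZVP//B3LYP-D3(BJ)/ma-def2-SVP (with p functions on hydrogen) in a conductor-like polarizable continuum model of acetonitrile, in electronic energy, above the separated molecules. On the height of the saddle point, the blind forecast of 23.0 kcal/mol for the barrier in electronic energy above the separated molecules at ωB97M-V/def2-TZVP//B3LYP-D3(BJ)/ma-def2-SVP (with p functions on hydrogen) in a conductor-like polarizable continuum model of acetonitrile proved 18.2 kcal/mol too high.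

The next question is the kind of energy. Zero-point energy is the energy of vibration that a molecule keeps even in its lowest vibrational state. Its inclusion brings a 5.0 kcal/mol barrier at ωB97M-V/def2-TZVP//B3LYP-D3(BJ)/ma-def2-SVP (with p functions on hydrogen) in a conductor-like polarizable continuum model of acetonitrile, in electronic energy with zero-point energy, above the separated molecules. Enthalpy comes next, with a 5.2 kcal/mol barrier at ωB97M-V/def2-TZVP//B3LYP-D3(BJ)/ma-def2-SVP (with p functions on hydrogen) in a conductor-like polarizable continuum model of acetonitrile, in enthalpy, above the separated molecules. Free energy opens with a 15.2 kcal/mol barrier at ωB97M-V/def2-TZVP//B3LYP-D3(BJ)/ma-def2-SVP (with p functions on hydrogen) in a conductor-like polarizable continuum model of acetonitrile, in free energy (harmonic, 1 atm), above the separated molecules. The treatment of the low modes leads to a 16.4 kcal/mol barrier at ωB97M-V/def2-TZVP//B3LYP-D3(BJ)/ma-def2-SVP (with p functions on hydrogen) in a conductor-like polarizable continuum model of acetonitrile, in free energy (low modes after Grimme, 1 atm), above the separated molecules. The other standard state gives a 13.3 kcal/mol barrier at ωB97M-V/def2-TZVP//B3LYP-D3(BJ)/ma-def2-SVP (with p functions on hydrogen) in a conductor-like polarizable continuum model of acetonitrile, in free energy (harmonic, 1 M), above the separated molecules. With both choices made, the saddle point stands at a 14.5 kcal/mol barrier at ωB97M-V/def2-TZVP//B3LYP-D3(BJ)/ma-def2-SVP (with p functions on hydrogen) in a conductor-like polarizable continuum model of acetonitrile, in free energy (low modes after Grimme, 1 M), above the separated molecules.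

Now the level of theory, on fixed geometries. One set of structures, the saddle point and the minima on both sides as optimised at B3LYP-D3(BJ)/ma-def2-SVP (with p functions on hydrogen), gives a barrier in electronic energy above the separated molecules in a conductor-like polarizable continuum model of acetonitrile of 4.4 kcal/mol at B3LYP-D3(BJ)/ma-def2-SVP (with p functions on hydrogen), 2.0 kcal/mol at B3LYP-D3(BJ)/def2-TZVP, 5.5 kcal/mol at M06-2X/def2-TZVP and 4.8 kcal/mol at ωB97M-V/def2-TZVP.

The last thing varied is the medium, on unchanged geometries. The barrier, counted from the separated molecules, rises by 20.1 kcal/mol on the way from the gas phase into a conductor-like polarizable continuum model of dichloromethane, at B3LYP-D3(BJ)/ma-def2-SVP (with p functions on hydrogen), both on the geometries optimised in a conductor-like polarizable continuum model of acetonitrile, in electronic energy. Next, the barrier, counted from the separated molecules, rises by 22.2 kcal/mol on the way from the gas phase into a conductor-like polarizable continuum model of acetonitrile, at B3LYP-D3(BJ)/ma-def2-SVP (with p functions on hydrogen), both on the geometries optimised in a conductor-like polarizable continuum model of acetonitrile, in electronic energy. Finally, the barrier, counted from the separated molecules, rises by 22.6 kcal/mol on the way from the gas phase into a conductor-like polarizable continuum model of water, at B3LYP-D3(BJ)/ma-def2-SVP (with p functions on hydrogen), both on the geometries optimised in a conductor-like polarizable continuum model of acetonitrile, in electronic energy.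

Where does the step lead? The path ends at a -52.4 kcal/mol reaction energy at ωB97M-V/def2-TZVP//B3LYP-D3(BJ)/ma-def2-SVP (with p functions on hydrogen) in a conductor-like polarizable continuum model of acetonitrile, in electronic energy, between the minima at the two ends of the path. The geometry's own level shows a -49.4 kcal/mol reaction energy at B3LYP-D3(BJ)/ma-def2-SVP (with p functions on hydrogen) in a conductor-like polarizable continuum model of acetonitrile, in electronic energy, between the minima at the two ends of the path. The calculation also has a -55.4 kcal/mol reaction energy at ωB97M-V/def2-TZVP//B3LYP-D3(BJ)/ma-def2-SVP (with p functions on hydrogen) in a conductor-like polarizable continuum model of acetonitrile, in electronic energy, between the separate, relaxed molecules of the two sides. The blind forecast of -26.0 kcal/mol for the reaction energy in electronic energy between the separate, relaxed molecules of the two sides at ωB97M-V/def2-TZVP//B3LYP-D3(BJ)/ma-def2-SVP (with p functions on hydrogen) in a conductor-like polarizable continuum model of acetonitrile proved 29.4 kcal/mol too high.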